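In `COC(=O)C[N+:6](=[CH2:4])[O-:1].O=C(C(F)(F)F)[CH:7]=[CH2:2]>>COC(=O)C[N:6]1[CH2:4][C@H:7](C(=O)C(F)(F)F)[CH2:2][O:1]1`, two bonds have to be made, C4-C7 and O1-C2, and two double bonds have to give way to single bonds, C4-N6 and C7-C2.

As drawn, from left to right, this step is a 1,3-dipolar cycloaddition of a nitrone to an alkene.

The molecule on the left is the nitrone. C4 is a methylene end, carrying two hydrogens and its double bond to N6. N6 bears the formal positive charge, and O1, bonded to N6, bears the formal negative charge. The third group on N6 is a methylene carrying a methyl ester.

Its partner is a ketone with a trifluoromethyl group on one side of the carbonyl and a vinyl group on the other. C2 is the methylene end of the alkene, with two hydrogens. C7 carries one hydrogen and the trifluoroacetyl group, whose carbonyl carbon is bonded directly to C7.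

The product is an isoxazolidine, a saturated five-membered ring with no formal charges. Its ring runs N6, C4, C7, C2, O1 and closes back on N6. C4 is a ring methylene between N6 and C7, and C2 is a ring methylene between C7 and O1. The trifluoroacetyl group stands on C7, which is a neighbour of neither N6 nor O1. C7 is the one stereocentre of the product, drawn as a single enantiomer. N6 is a neutral nitrogen with three single bonds: to O1, to C4 and to the methylene of the ester arm.

A reaction energy is the difference between the separate, relaxed molecules of the two sides; the comparison is of electronic energies in the gas phase; the two levels differ in how the energy is computed, not in the structures: the geometries are those of B3LYP-D3(BJ)/def2-SVP. The reaction energy of this step is -33.7 kcal/mol at B3LYP-D3(BJ)/def2-SVP, -23.9 kcal/mol at B3LYP-D3(BJ)/def2-TZVP: a shift of +9.8 kcal/mol. Within the class, over 482 counted steps, shifts run from +6.2 kcal/mol to +8.4 kcal/mol in eight cases of ten, with a median of +7.3 kcal/mol; among those counted, this step lies over that span. With a further step of this class in hand, its reaction energy at B3LYP-D3(BJ)/def2-SVP plus 7.3 kcal/mol stands for the one at B3LYP-D3(BJ)/def2-TZVP, usually to within 1.1 kcal/mol (how far that span reaches from its median); it is the shift's spread that the margin measures: how near either level comes to the true value is another matter. Worked on this step, -33.7 kcal/mol plus 7.3 kcal/mol makes -26.4 kcal/mol; at B3LYP-D3(BJ)/def2-TZVP the calculation gives -23.9 kcal/mol, a gap of 2.5 kcal/mol, outside the margin.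

How often such an estimate holds was counted on some computed cases of the class; for further cases it may hold less often.

This step's reaction energy is better taken from ωB97M-V/def2-TZVP, which on the same geometries gives -34.7 kcal/mol.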